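Let us begin with what the drawing gives us. On the board we have the diene `C[C:5]([CH:7]=[CH2:8])=[CH2:2]` and the aldehyde `CN(C)C(=O)C[CH:1]=[O:4]`, and the whole reaction is `C[C:5]([CH:7]=[CH2:8])=[CH2:2].CN(C)C(=O)C[CH:1]=[O:4]>>CN(C)C(=O)C[C@H:1]1[CH2:8][CH:7]=[C:5](C)[CH2:2][O:4]1`. C1 is the carbonyl carbon and O4 is its oxygen. C8 and C2 are the two methylene ends of the diene, and a methyl group sits on C5. Two bonds form, C8-C1 and C2-O4, and these close a six-membered ring. C7-C5 rises to a double bond, while C8-C7, C5-C2 and C1-O4 each drop to a single bond.

Now the one change. Our second aldehyde is `Fc1c(F)c(F)c(C[CH:1]=[O:4])c(F)c1F`. The varied group stands on the methylene next to C1, one atom away from the reacting atoms, and it is dimethylcarbamoyl in one member and pentafluorophenyl in the other.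

What would we say from these structures alone? The forecaster reasoned that the nitrogen lone pair would push density back into the amide carbonyl. It expected a modest net pull on the aldehyde carbonyl through the methylene. The forecaster argued that the amide oxygen would meet the charge on O4 in an unfavorable dipole relationship. The forecaster expected the pentafluorophenyl ring to pull purely inductively, with no donating counterpart. It reasoned that this ring would lower the aldehyde's empty orbital more effectively and make C1 a better partner for C8. The forecaster pictured the flat ring folding over the diene in a stabilizing contact that the small amide could not match. The forecaster concluded that the pentafluorophenyl member would have the lower barrier, and it guessed a size for the gap.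

Here the level is ωB97M-V/def2-TZVP//B3LYP-D3(BJ)/def2-SVP in the gas phase, energies are told in electronic energy and a barrier is measured from the separated molecules, save where something else is named. Concerning the direction, the blind forecast that the pentafluorophenyl member would have the lower barrier holds: the barrier in electronic energy above the separated molecules at ωB97M-V/def2-TZVP//B3LYP-D3(BJ)/def2-SVP in the gas phase for the pentafluorophenyl member, 24.6 kcal/mol, is lower than that for the dimethylcarbamoyl member, 26.5 kcal/mol. The blind forecast of 2.5 kcal/mol for the gap by which the pentafluorophenyl member would lie below the other, both barriers taken in electronic energy above the separated molecules at ωB97M-V/def2-TZVP//B3LYP-D3(BJ)/def2-SVP in the gas phase, came out 0.6 kcal/mol too large, which counts as a hit. In the calculation, the barrier in electronic energy above the separated molecules at ωB97M-V/def2-TZVP//B3LYP-D3(BJ)/def2-SVP in the gas phase of the pentafluorophenyl member lies 1.9 kcal/mol below that of the dimethylcarbamoyl member.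

Now we look at each member's transition state, where the reacting atoms form a ring of six atoms, endo in both members. The bond orders are of Wiberg's kind, in the IAO basis and the charges are IAO charges, at B3LYP-D3(BJ)/def2-SVP. We ask about C8-C1, at the carbon next to the changed methylene, then about C2-O4, and then about the charges on the four atoms that carry these bonds. Setting the two saddle points side by side, the two members are about the same in the mean share of their change in bond order that the two forming bonds have made, the charge on C8, the charge on C2, the charge on C1, the charge on O4 and the synchronicity, all at the transition state. As for the place on the path, the transition state is central in both members.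

Where does the step end? For the two products, the reaction energy in electronic energy between the separate, relaxed molecules of the two sides at ωB97M-V/def2-TZVP//B3LYP-D3(BJ)/def2-SVP in the gas phase for the dimethylcarbamoyl member, -29.3 kcal/mol, and that for the pentafluorophenyl member, -29.8 kcal/mol, are about the same.

We close with the geometry's own level, and there the barrier in electronic energy above the separated molecules at B3LYP-D3(BJ)/def2-SVP in the gas phase for the pentafluorophenyl member, 16.9 kcal/mol, is lower than that for the dimethylcarbamoyl member, 20.4 kcal/mol.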